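Look at the drawing and start with the groups that sit on or next to the reacting atoms: `CC(=O)[C:1]1=[CH:5][CH2:4][O:7][C:6](=O)[CH2:3]1>>CC(=O)[C:1]([CH:5]=[CH2:4])=[CH2:3].O=[C:6]=[O:7]`. The step drawn here, read from left to right, is a retro-hetero-Diels-Alder loss of carbon dioxide from a 3,6-dihydro-2-pyranone to a diene.

What do you see on the left? A six-membered ring of five carbons and one oxygen, O7. C1 carries an acetyl group outside the ring, and C1 is double-bonded to C5, which bears one hydrogen. C5 is joined to C4, a methylene carbon, and C4 is joined to the ring oxygen O7. O7 is joined to C6, the carbonyl carbon of the ring ester, and C6 bears a second oxygen, doubly bonded and outside the ring. C6 is joined to C3, the other methylene carbon of the ring, and C3 links back to C1. So the acetyl group stands on the carbon that lies between C3 and C5, and the ring ester group supplies O7 and C6.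

Which bonds change? Two bonds break: C3-C6, between a methylene carbon and the carbonyl carbon, and C4-O7, between the other methylene carbon and the ring oxygen. What is new on the right? The ring is gone. C6 and O7 depart as `O=[C:6]=[O:7]`, in which O7-C6 rises to a double bond. The open chain `[CH2:4]=[CH:5][C:1](=[CH2:3])C(C)=O` holds two new double bonds: C3-C1 rises to a double bond and C5-C4 rises to a double bond, while C1-C5 drops to a single bond. C3 and C4 are now terminal methylene ends, and C1 still bears the acetyl group.

Gas phase, electronic energies, barriers from the reactant at its lowest located minimum; the geometries come from B3LYP-D3(BJ)/def2-SVP. -2.5 kcal/mol: by so much this step's barrier moves from B3LYP-D3(BJ)/def2-SVP, 41.7 kcal/mol, to B3LYP-D3(BJ)/def2-TZVP, 39.2 kcal/mol. Of its class 476 steps are computed alike: for them that move has a median of -2.9 kcal/mol, and eight of ten lie between -3.5 kcal/mol and -2.3 kcal/mol: this step lies inside that span. What to allow for on a next step of this class computed alike: 0.6 kcal/mol around the barrier at B3LYP-D3(BJ)/def2-SVP with the class's median added, as in eight of ten or more of these steps. On this step itself 41.7 kcal/mol with the median added gives 38.8 kcal/mol, 0.4 kcal/mol from the 39.2 kcal/mol at B3LYP-D3(BJ)/def2-TZVP: within that allowance.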